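How high is the barrier of this step, where does it stand among steps of its class, and what should I allow for on the next one of them?

Let us take it from the structures, beginning with the groups on the reacting atoms. Here is the reaction as drawn: `C[O:8][C:9][CH2:3]F>>C[O:8]/[CH:9]=[CH:3]/F`. C9 carries a methoxy group through O8, and its other neighbour is C3. C3 carries a fluorine atom and two hydrogens, and one of those hydrogens is named H3. Neither side of the drawing holds a ring: the reactant is an open chain of a methyl carbon, O8, C9 and C3, with the fluorine at its end.

The step drawn here, read from left to right, is a 1,2-shift of hydrogen in a singlet carbene.

Look at the two carbons in turn. In the reactant `C[O:8][C:9][CH2:3]F`, C9 has just two neighbours, O8 and C3, and it bears no hydrogen. C3 has three atoms besides C9: the fluorine, H3 and the second hydrogen. The atom that changes its place is H3, and it passes between these two adjacent carbons. The H3-C3 bond breaks, and the H3-C9 bond forms. The O8-C9 bond is drawn single on both sides of the arrow. The methyl group on O8, the carbon-fluorine bond and the second hydrogen on C3 stay as drawn. What is new in the product `C[O:8]/[CH:9]=[CH:3]/F` is the double bond: C3-C9 rises to a double bond, C9 now bears O8 and the former H3, and C3 now bears the fluorine and one hydrogen.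

Gas phase, electronic energies, barriers from the reactant at its lowest located minimum; the geometries come from B3LYP-D3(BJ)/def2-SVP.

At B3LYP/def2-SVP this step's barrier is 25.6 kcal/mol, at B3LYP-D3(BJ)/def2-SVP 25.6 kcal/mol: a move by 0.0 kcal/mol.

Its class, 117 steps computed alike, has a median of +0.3 kcal/mol for that change, with eight of ten from 0.0 kcal/mol to +1.3 kcal/mol: this step lies at the lower edge of that span.

A small median move, +0.3 kcal/mol: what counts on a next step of this class computed alike is the allowance, 1.0 kcal/mol around the barrier at B3LYP/def2-SVP with the median added: it held in eight of ten or more of these steps.

For this step the sum is 25.9 kcal/mol and the barrier at B3LYP-D3(BJ)/def2-SVP 25.6 kcal/mol: 0.3 kcal/mol apart, within the allowance; with nothing added the two barriers lie 0.0 kcal/mol apart; this step is one of the 117 steps counted.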